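`F[Si:6](F)(F)[CH2:8]/[CH:2]=[CH:7]/Oc1ccccc1>>F[Si:6](F)(F)[C@@H:7](Oc1ccccc1)[CH:2]=[CH2:8]`

`F[Si:6](F)(F)[CH2:8]/[CH:2]=[CH:7]/c1cccnc1>>F[Si:6](F)(F)[C@@H:7](c1cccnc1)[CH:2]=[CH2:8]`

The pair shown is made of two reactions of a single class: from left to right as drawn, a 1,3-silyl shift of an allylsilane each time.

Both reactions share a chain of three carbons, C8, C2 and C7, and a trifluorosilyl group with its silicon, Si6. On the left-hand side of each reaction stands one molecule in which Si6 is bonded to the methylene carbon C8, and C2 and C7 are joined by a double bond. On the right-hand side stands one molecule in which Si6 is bonded to C7, a stereocentre as drawn, and C8 is the terminal methylene of a vinyl group. The right-hand side has the Si6-C7 bond, which the left-hand side lacks, and the Si6-C8 bond is lost. C2-C7 drops to a single bond, and C8-C2 rises to a double bond. The one group that is changed is the substituent on C7. In the phenoxy member it is a benzene ring joined through an oxygen atom, and that oxygen is bonded to C7. In the 3-pyridyl member it is a pyridine ring bonded to C7 through a ring carbon, with one ring carbon between that atom and the ring nitrogen. On each side of each reaction, this group sits on C7, an atom whose bonds change.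

Gas phase and electronic energy are common to the four reaction energies; the same structures, those optimised at B3LYP-D3(BJ)/def2-SVP, are used at both levels; for both members the reaction energy is taken between the reactant and the product, each at its lowest located minimum, right-hand side less left-hand side; lower means further towards the negative; at 1.0 kcal/mol or less apart, two reaction energies are too close to call. The phenoxy member has a reaction energy of 8.7 kcal/mol at B3LYP-D3(BJ)/def2-SVP, the 3-pyridyl member one of 6.0 kcal/mol; the 3-pyridyl member's reaction energy is the lower of the two, by 2.7 kcal/mol. At ωB97M-V/def2-TZVP, 7.6 kcal/mol is computed as the reaction energy of the phenoxy member, 5.5 kcal/mol as that of the 3-pyridyl member, so that the 3-pyridyl member lies 2.1 kcal/mol lower. Subtracting the phenoxy member's reaction energy from the 3-pyridyl member's gives the energy of a formal exchange: the 3-pyridyl member's reaction forwards, the phenoxy member's backwards. The step from B3LYP-D3(BJ)/def2-SVP to ωB97M-V/def2-TZVP changes the reaction energy of the phenoxy member by -1.1 kcal/mol and that of the 3-pyridyl member by -0.5 kcal/mol; the difference between the two changes by 0.6 kcal/mol, from -2.7 kcal/mol to -2.1 kcal/mol. In this class, where 245 pairs of 186 reactions are counted, by size, reaction energies shift by 0.8 kcal/mol in the median and differences change by 0.6 kcal/mol; eight in ten differences change by no more than 1.6 kcal/mol; of 137 pairs with a lower member at B3LYP-D3(BJ)/def2-SVP, that member is still the lower at ωB97M-V/def2-TZVP in 94, the other one in none, and the call is too close in 43; this pair is part of that count. On a further pair from this class, the difference at B3LYP-D3(BJ)/def2-SVP serves as the estimate at ωB97M-V/def2-TZVP, to within 1.6 kcal/mol eight times out of ten; in 94 of the 137 ranked pairs the lower member stays the same; for a single reaction energy the median shift is 0.8 kcal/mol, above the difference's 0.6 kcal/mol yet under two times that; agreement between the two settings is counted; the accuracy of either level is a separate matter. Carried over unchanged, this pair's difference would be off by 0.6 kcal/mol, within the 1.6 kcal/mol allowed; at B3LYP-D3(BJ)/def2-SVP as at ωB97M-V/def2-TZVP, the lower reaction energy belongs to the 3-pyridyl member.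

How often such an estimate holds was counted on some computed cases of the class; for further cases it may hold less often.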